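Here are the bonds to deal with, on the drawing `CS[C:1](=[S:8])[O:9][c:5]1ccc(-c2ccccc2)cc1>>CS[C:1]([S:8][c:5]1ccc(-c2ccccc2)cc1)=[O:9]`: C5-S8 forms and C5-O9 breaks. The ring carbon C5 starts out on oxygen and ends up on sulfur, while C1 stays where it is and keeps its methylthio group. Around C1 the drawing changes as well: C1-S8 drops to a single bond and O9-C1 rises to a double bond. The methylthio group and the second phenyl ring keep all their bonds as drawn. The step drawn here, read from left to right, is a 1,3 shift of an aryl group from oxygen to sulfur in O-aryl thiono compounds.

When somebody hands me a barrier, I want to know what stands behind the number before I plan around it. So the questions are plain. How high is the climb? Counted from where? And how far does the number move when the same structures are scored by another method?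

There is one molecule on each side of the arrow, so the count starts from the reactant itself, with no separated partners to worry about. The setting, unless another is named: electronic energy, ωB97M-V/def2-TZVP//B3LYP-D3(BJ)/def2-SVP, the gas phase, with a barrier measured from the reactant at its lowest located minimum. The step has to get over a barrier of 41.9 kcal/mol at ωB97M-V/def2-TZVP//B3LYP-D3(BJ)/def2-SVP in the gas phase, in electronic energy, above the reactant at its lowest located minimum.

A second starting point is the minimum at the reactant end of the path, a zero of its own. Taken from there, the calculation shows a barrier of 41.9 kcal/mol at ωB97M-V/def2-TZVP//B3LYP-D3(BJ)/def2-SVP in the gas phase, in electronic energy, above the minimum at the reactant end of the path.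

Now the method. The structures stay put, and only the scoring of the energy changes. Keeping the structures of the saddle point and of the minima on both sides as B3LYP-D3(BJ)/def2-SVP gave them, the barrier in electronic energy above the reactant at its lowest located minimum in the gas phase is 40.3 kcal/mol at B3LYP-D3(BJ)/def2-SVP, 39.8 kcal/mol at B3LYP/6-31G(d), 39.6 kcal/mol at B3LYP-D3(BJ)/6-31G(d), 42.5 kcal/mol at ωB97X-D/def2-TZVP and 41.9 kcal/mol at ωB97M-V/def2-TZVP.

Each of the others can also be set against the method that produced the geometries. For the first comparison, from B3LYP-D3(BJ)/def2-SVP to B3LYP/6-31G(d)//B3LYP-D3(BJ)/def2-SVP the barrier, counted from the reactant at its lowest located minimum, moves by 0.5 kcal/mol: the two values count as about the same; both barriers are in electronic energy in the gas phase. For the second, from B3LYP-D3(BJ)/def2-SVP to B3LYP-D3(BJ)/6-31G(d)//B3LYP-D3(BJ)/def2-SVP the barrier, counted from the reactant at its lowest located minimum, moves by 0.7 kcal/mol: the two values count as about the same; both barriers are in electronic energy in the gas phase. For the third, from B3LYP-D3(BJ)/def2-SVP to ωB97X-D/def2-TZVP//B3LYP-D3(BJ)/def2-SVP the barrier, counted from the reactant at its lowest located minimum, rises by 2.2 kcal/mol; both barriers are in electronic energy in the gas phase.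

Where does the step lead? The product has O9 double-bonded to C1, and S8 now carries the aryl ring. The geometry method reports a reaction energy of -13.4 kcal/mol at B3LYP-D3(BJ)/def2-SVP in the gas phase, in electronic energy, between the minima at the two ends of the path. The calculation also gives a reaction energy of -14.9 kcal/mol at ωB97M-V/def2-TZVP//B3LYP-D3(BJ)/def2-SVP in the gas phase, in electronic energy, between the minima at the two ends of the path.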